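Which bonds change in this step, `Cc1cccc2sc(Nc3ccc([C:4](C4CC4)=[O:3])cc3)nc12.[RuH:1]<-1<-2<-3<-4<-5<-6(<-[cH]7[cH]5[cH]4[cH]3[cH]2[cH]71)[O]CC[NH:6]6C>>Cc1cccc2sc(Nc3ccc([C@H:4](C4CC4)[OH:3])cc3)nc12.[Ru:1]1<-2<-3<-4<-5<-6([O]CC[N:6]1C)<-[cH]1[cH]6[cH]5[cH]4[cH]2[cH]31`? As the drawing has it, C4-H1 and O3-H6 form, and Ru1-H1 and N6-H6 break. What happens here is the reduction of a carbonyl group by a ruthenium hydride and the amine bound beside it. At the start Ru1 holds benzene and an amino alkoxide. The origin of both energies and geometries is OrbMol v2 (a neural network potential). Ru1 also carries the hydride H1, and N6, bonded to Ru1, carries the proton H6 and a methyl group. On the ketone, C4 carries a cyclopropyl ring and an aryl ring, whose para amino group leads on to a methylbenzothiazole.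

The forecaster had the drawing, the kind of step, the method and a note on the starting form, but no number. The forecaster reasoned that the electron-rich alkoxide and the neutral benzene ring made H1 hydridic, while H6 was acidic enough to hydrogen bond to O3. It therefore expected an already organised encounter pair at the start, with O3 held by N6-H6, and judged that this removed most of the positioning cost from the barrier. It also judged the carbonyl a poor acceptor, as the para anilino nitrogen pushed electron density through the ring into C4, the cyclopropyl group stabilised the carbonyl, and C4 was somewhat crowded. It therefore put the barrier at a moderate height, above that of a plain aryl ketone. It expected a concerted but asynchronous transfer, with the hydride ahead and the proton following as O3 became basic, and a slightly late saddle point, as the step ran uphill. It reasoned that the lost carbonyl conjugation and the unsaturated metal amido species cost energy, partly repaid by the new carbon-hydrogen and oxygen-hydrogen bonds and by amido donation into the metal, and it counted on the product alcohol staying hydrogen bonded to the amido nitrogen to limit the rise.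

The two molecules make up one complex at the start and at the end. OrbMol v2 was fitted to ωB97M-V/def2-TZVPD; a small network trained at this level on like steps corrected the electronic energies. Electronic energies hold no zero-point energy, and a hydrogen moves in this step. The scale is gas-phase electronic energy, from the first minimum. This step carries a 16.8 kcal/mol barrier. A single conformer and arrangement of the partners was followed, and a lower one may exist. On the barrier the forecaster named 11.0 kcal/mol, which is 5.8 kcal/mol too low. The end lies 5.8 kcal/mol above the start. That leaves a return barrier of 11.0 kcal/mol. The guess of 6.0 kcal/mol for the end minus the start ended up 0.2 kcal/mol too high.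

Now the geometry of the transfer. C4-H1 stands at 1.20 Å in the transition state, and at the transition state Ru1-H1 is 1.97 Å. O3-H6 is 1.35 Å at the saddle point, and N6-H6 is 1.16 Å in the transition structure. At the saddle point the hydride lies nearer to carbon than to the metal but still bridges both, and the proton is on the move. The angle Ru1-H1-C4 measures 151° at the saddle, and at the transition state the angle N6-H6-O3 comes to 171°. O3-C4 stands at 1.33 Å at the saddle, and Ru1-N6 is 2.10 Å at the saddle. The guess for C4-H1 at the saddle, 1.50 Å, lay 0.30 Å too long. The guess for Ru1-H1 at the transition state, 1.74 Å, was 0.23 Å too short. In the arrangement computed, the aromatic ring on C4 points away from the ring ligand of Ru1. No bond lengths are given for the start and the end, as too few were checked. A stop on the way, at an ion pair in which only the hydride has moved, is not ruled out by this method, and it would mean a second saddle point. The other steps of the cycle were not calculated.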